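Let us start with what stands on the board and read off the groups around each reacting atom. The step as drawn is `Fc1cccc(C[N+:3]([B-:7](F)(F)[CH2:1][CH:6]=[CH2:5])=[CH2:9])c1>>Fc1cccc(C[N:3]([B:7](F)F)[CH2:9][CH2:5][CH:6]=[CH2:1])c1`. On the left, boron B7 carries two fluorines and an allyl chain, bound through its methylene carbon C1. From C1 the chain runs on to C6 and ends in the methylene carbon C5, with a double bond joining C6 and C5. Next to boron sits nitrogen N3, which carries a benzyl group with a fluorine on its ring. N3 also has a double bond to the methylene carbon C9. The formal charges are plus on N3 and minus on B7. On the right, B7 keeps its two fluorines and stays on N3, and neither atom carries a formal charge. C9 is bound to N3 and to C5, and the double bond of the chain stands between C6 and C1.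

The step drawn here, read from left to right, is a transfer of the allyl group from boron to the imine carbon within the adduct of an allylborane with an imine, over a ring of six, giving an aminoborane.

Reading the two drawings against each other, C5-C9 forms and C1-B7 breaks. C6-C1 rises to a double bond, C5-C6 drops to a single bond, and N3-C9 drops to a single bond. The benzyl group stays on N3 throughout the drawing.

For the walk along the path we fix our terms. What follows is electronic energy at B3LYP-D3(BJ)/def2-SVP in the gas phase, with each barrier counted from the minimum at the reactant end of the path, wherever nothing else is named. By bond order is meant the Wiberg bond order in the IAO basis, by charge the IAO charge.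

We keep our eyes on two pairs of atoms, C5 with C9 and C1 with B7. Where do they stand as the stretch opens? The point at 1% of the stretch of the path in which the bonds change has an electronic energy at B3LYP-D3(BJ)/def2-SVP in the gas phase of 1.1 kcal/mol above the minimum at the reactant end of the path, with 2.71 Å for C5-C9 (bond order 0.10), 1.67 Å for C1-B7 (0.80).

Where does the transition state lie? The transition state comes at 40% of the stretch of the path in which the bonds change. And is that early or late, judged by the bonds? Early or late is judged here by the bond orders: on average the two forming and breaking bonds have come 36% of their way at the transition state (early under 40%, late over 60%), which makes it early; the place on the way, in per cent of the stretch, is a second measure. At the saddle point the six atoms of the ring, C1, B7, N3, C9, C5 and C6, lie roughly as in the chair form of cyclohexane.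

How high is that saddle point? Computed, the climb comes out as a barrier of 5.1 kcal/mol above the minimum at the reactant end of the path, in electronic energy at B3LYP-D3(BJ)/def2-SVP in the gas phase. Beside it stands a barrier of 7.9 kcal/mol above the minimum at the reactant end of the path, in electronic energy at ωB97M-V/def2-TZVP//B3LYP-D3(BJ)/def2-SVP in the gas phase.

Along the path the bonds change in one stage.

How do C5-C9 and C1-B7 stand at the middle of the stretch? The point at 50% of the stretch of the path in which the bonds change has an electronic energy at B3LYP-D3(BJ)/def2-SVP in the gas phase of 3.5 kcal/mol above the minimum at the reactant end of the path, with 1.94 Å for C5-C9 (bond order 0.61), 1.90 Å for C1-B7 (0.47).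

From the point at 50% of that stretch the energy has 28.1 kcal/mol yet to fall to the minimum at the product end of the path. The calculation gives a reaction energy of -24.6 kcal/mol between the minima at the two ends of the path, in electronic energy at B3LYP-D3(BJ)/def2-SVP in the gas phase.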